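`[CH:7]#[N+:2][NH-:6].CS(=O)(=O)[C:4](C)=[CH2:3]`

The ring in which the bonds change has five atoms: C7, N2 and N6 come from one molecule, C4 and C3 from the other. The three-atom partner is `[CH:7]#[N+:2][NH-:6]`. Its chain runs from C7, a carbon with one hydrogen and a triple bond to N2, through N2, which bears a formal positive charge, to N6, which bears one hydrogen and a formal negative charge. Hydrogen is the only substituent on this chain.

The two-atom partner is `CS(=O)(=O)[C:4](C)=[CH2:3]`. Its double bond joins C3, a methylene end with two hydrogens, to C4. C4 carries both substituents of this molecule: a methyl group and a methylsulfonyl group, whose sulfur is bonded to C4, to two oxygens and to a further methyl group. C3 carries neither group, so the two ends of the double bond differ as drawn.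

In this step, the new C7-C4 bond forms between the carbon end of the chain and the substituted carbon of the double bond, and the new N6-C3 bond forms between the nitrogen end of the chain and the methylene end. C7-N2 drops to a double bond, and C4-C3 drops to a single bond. The formal charges on N2 and N6 are absent from the drawn product.

The product is `CS(=O)(=O)[C@@:4]1(C)[CH:7]=[N:2][NH:6][CH2:3]1`. Its ring of five atoms runs from C4 through C7, N2, N6 and C3 and back to C4. The methyl and methylsulfonyl groups both stay on C4, which is now a stereocentre bonded to four different groups and is drawn as one enantiomer. C7 keeps its hydrogen, N6 keeps its hydrogen as a ring amine nitrogen, and C3 remains a methylene group between N6 and C4.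

33 reactions that we have computed ourselves make up a card of this reaction's class: each, as drawn, a 1,3-dipolar cycloaddition of a nitrile imine to an alkene, each with a path that joins its two ends; all of them are computed here along the path that bonds the substituted carbon of the alkene to the carbon end of the dipole, and pair a nitrile imine with a 1,1-disubstituted alkene, allene, a doubly activated cyclic alkene or a doubly activated open-chain alkene. The level is ωB97M-V/def2-TZVP//B3LYP-D3(BJ)/def2-SVP in the gas phase, the energies are electronic, and a barrier counts from the separated molecules. Eight of ten barriers of the card lie between 3.4 kcal/mol and 11.7 kcal/mol; the median is 7.8 kcal/mol. As an estimate for a member left out, the median of the others has a mean absolute error of 3.2 kcal/mol; for 39% of the members it lies within two kcal/mol. This reaction's own estimate, made without it, is 8.0 kcal/mol. Computed for this reaction itself, the barrier is 3.6 kcal/mol. Against the card's middle eight tenths this barrier lies inside the span. At 4.4 kcal/mol too high, the estimate's miss is larger than the card's mean error of 3.2 kcal/mol. At the saddle point, C7-C4: between 2.29 Å and 2.45 Å in eight of ten of the card's reactions, 2.35 Å by the card's estimate, 2.35 Å in the calculation; N6-C3: between 2.18 Å and 2.43 Å in eight of ten of the card's reactions, 2.36 Å by the card's estimate, 2.29 Å in the calculation. By how far its bonds have changed, this is an early transition state.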